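The labels on the reacting atoms in `O=[C:6]=[CH:9]Cl.CC(C)[CH:2]=[C:8]=O>>CC(C)[C@H:2]1[C:6](=O)[C@H:9](Cl)[C:8]1=O` name the bonds to be made and broken. As drawn, from left to right, this step is a [2+2] cycloaddition of two ketenes to a cyclobutane-1,3-dione. New on the product side are C9-C8 and C6-C2. C9-C8 joins the chlorine-bearing carbon of one ketene to the carbonyl carbon of the other, and C6-C2 joins the carbonyl carbon of the first ketene to the isopropyl-bearing carbon of the second. C9-C6 drops to a single bond, and C2-C8 drops to a single bond. As drawn, no pair of bonded atoms comes apart. On the left stand two separate ketenes. In chloroketene, C6 carries an oxygen and is doubly bonded to C9, which bears a chlorine and a hydrogen. In isopropylketene, C8 carries an oxygen and is doubly bonded to C2, which bears an isopropyl group and a hydrogen. On the right stands one molecule, built on a four-membered ring of carbon atoms. Its two ketone carbons, C6 and C8, alternate around the ring with C2 and C9, and C2 and C9 are each drawn as a stereocentre. A reaction energy is the difference between the separate, relaxed molecules of the two sides; all energies are electronic energies in the gas phase; the geometries come from B3LYP-D3(BJ)/def2-SVP and stay the same at both levels. For this step the calculation gives a reaction energy of -27.4 kcal/mol at B3LYP/def2-SVP and of -33.2 kcal/mol at B3LYP-D3(BJ)/def2-SVP; the shift is -5.8 kcal/mol. Over 52 counted steps of this class, the median shift is -7.3 kcal/mol, with eight of ten between -7.9 kcal/mol and -5.2 kcal/mol; not among those counted, this step lies inside that span. Given a further step of the class, the class's rule gives its reaction energy at B3LYP-D3(BJ)/def2-SVP as the one at B3LYP/def2-SVP less 7.3 kcal/mol, usually to within 2.1 kcal/mol, that span's farthest reach from its median; such a margin covers the move from one level to the other and says nothing of the error left at the second. For this step the rule yields -27.4 kcal/mol less 7.3 kcal/mol, that is -34.7 kcal/mol; the calculation at B3LYP-D3(BJ)/def2-SVP has -33.2 kcal/mol, 1.5 kcal/mol away, inside the margin.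

How often such an estimate holds was counted on some computed cases of the class; for further cases it may hold less often.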